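`CO[c:5]1[cH:1][cH:6]oc(=O)[cH:9]1.C[C:4]#[C:2]Br>>CO[C:5]1=[CH:1][C@H:6]2OC(=O)[C@@H:9]1[C:4](C)=[C:2]2Br`

`CO[c:5]1[cH:1][cH:6]oc(=O)[cH:9]1.C[C:4]#[C:2]C(F)(F)F>>CO[C:5]1=[CH:1][C@H:6]2OC(=O)[C@@H:9]1[C:4](C)=[C:2]2C(F)(F)F`

One class holds both reactions shown: taken from left to right as drawn, either one is a Diels-Alder reaction of a 2-pyrone with an alkyne.

The single change between the two reactions is the group on C2: the bromo member carries a bromine atom there, the trifluoromethyl member a trifluoromethyl group. In each member the left-hand side holds two separate molecules: the same methoxy-substituted pyrone and an alkyne whose triple bond joins C2 to C4, the carbon bearing a methyl group. The six-membered ring of the pyrone runs through C5, C1, C6, the ring oxygen, the carbonyl carbon and C9, with the methoxy group on C5. The right-hand side of each member holds one bicyclic molecule with C6 and C9 as bridgeheads, linked by three bridges: C1 and C5; C2 and C4; the ring oxygen and the carbonyl carbon. Two bonds form, C9-C4 and C6-C2. C4-C2, a triple bond on the left-hand side, is a double bond on the right-hand side. With the pyrone ring drawn in alternating bonds, C9-C5 and C1-C6 are double bonds on the left-hand side and single bonds on the right-hand side, and C5-C1 rises to a double bond. The changed group sits directly on C2, an atom whose bonds change, on both sides: on the left-hand side at one end of the triple bond, on the right-hand side on a double-bonded carbon also joined to the bridgehead C6.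

A reaction energy is, for both members, the difference between the separate, relaxed molecules of the two sides, left-hand side subtracted from right-hand side; what is compared throughout is the reaction energy at B3LYP-D3(BJ)/def2-SVP in the gas phase; the four numbers rest on the structures optimised at B3LYP-D3(BJ)/def2-SVP, on which the harmonic frequencies are computed at the same level; lower means more negative or less positive, and a lower member is named only where the two differ by more than 1.0 kcal/mol; in the zero-point-corrected energy each molecule's electronic energy is raised by the zero-point energy of its harmonic vibrations. In electronic energy, -39.8 kcal/mol is computed as the reaction energy of the bromo member, -38.0 kcal/mol as that of the trifluoromethyl member; the bromo member's reaction energy is the lower of the two, by 1.8 kcal/mol. For the reaction energy in the zero-point-corrected energy the calculation returns -36.0 kcal/mol for the bromo member and -34.0 kcal/mol for the trifluoromethyl member, so that the bromo member lies 2.0 kcal/mol lower. On paper, the trifluoromethyl member's reaction forwards and the bromo member's backwards add up to an exchange, whose energy is the trifluoromethyl member's reaction energy less the bromo member's. The bromo member's reaction energy shifts by +3.8 kcal/mol between electronic energy and the zero-point-corrected energy; the trifluoromethyl member's shifts by +4.0 kcal/mol; the difference was +1.8 kcal/mol and becomes +2.0 kcal/mol: a change of 0.2 kcal/mol. For 533 pairs from 315 reactions of the class, this change of the kind of energy shifts a reaction energy by 4.2 kcal/mol and the difference within a pair by 0.2 kcal/mol, median sizes; in eight pairs out of ten the difference changes by at most 0.6 kcal/mol; a lower member is named in electronic energy in 414 pairs; in the zero-point-corrected energy that member stays lower in 393, gives way in none, and the call is too close in 21; this pair was itself counted. Looking ahead to the next pair of this class, estimate the difference in the zero-point-corrected energy by the one in electronic energy; eight times out of ten the two lie within 0.6 kcal/mol; of the 414 ranked pairs the ranking survives in 393; single reaction energies are shifted at least twice as much, 4.2 kcal/mol against 0.2 kcal/mol in the median; the accuracy of the harmonic treatment is not what these counts test. This pair: a change of 0.2 kcal/mol in the difference, within the 0.6 kcal/mol that covers eight pairs in ten; the ranking is the same both times: the bromo member lies lower in electronic energy and in the zero-point-corrected energy.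

How often such an estimate holds was counted on some computed cases of the class; for further cases it may hold less often.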